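Let us put the two molecules side by side on the board, `Cl[C:2](=[CH2:6])[CH:4]=[O:5]` and `C1CO[CH:3]=[CH:9]C1`, and simply read them. In the aldehyde, C2 carries the chlorine and sits between the methylene end C6 and the formyl carbon C4, which is double-bonded to O5. In the cyclic partner, C3 is bonded to the ring oxygen and double-bonded to C9, and C9 continues into the chain of methylene groups. Now the product, `Cl[C:2]1=[CH:4][O:5][C@@H:3]2OCCC[C@@H:9]2[CH2:6]1`. C6-C9 is a new bond, and O5-C3 is a new bond as well. C2-C4 rises to a double bond. C6-C2 drops to a single bond, C4-O5 drops to a single bond, and C9-C3 drops to a single bond. C3 ends up bonded to two oxygens, and C3 and C9 are shared between the two rings of the product. At the saddle point the reacting atoms form a ring of six atoms, and the approach located is the exo one.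

Before any energy goes on the board we fix our convention: what follows is electronic energy at B3LYP-D3(BJ)/def2-SVP in the gas phase wherever nothing else is named, with each barrier counted from the separated molecules.

How high is the saddle point at the level that found it, and where does the product lie? For the climb we write a barrier of 14.4 kcal/mol in electronic energy above the separated molecules at B3LYP-D3(BJ)/def2-SVP in the gas phase. For the product side the computation has a -34.5 kcal/mol reaction energy in electronic energy between the separate, relaxed molecules of the two sides at B3LYP-D3(BJ)/def2-SVP in the gas phase.

What do the other levels make of these same optimised structures? We start with the name nearest to the one we have. There we find a barrier of 20.0 kcal/mol in electronic energy above the separated molecules at B3LYP/6-31G(d)//B3LYP-D3(BJ)/def2-SVP in the gas phase, and in electronic energy in the gas phase, the change from B3LYP-D3(BJ)/def2-SVP to B3LYP/6-31G(d)//B3LYP-D3(BJ)/def2-SVP raises the barrier, counted from the separated molecules, by 5.6 kcal/mol. The product side at that level comes with a -27.0 kcal/mol reaction energy in electronic energy between the separate, relaxed molecules of the two sides at B3LYP/6-31G(d)//B3LYP-D3(BJ)/def2-SVP in the gas phase.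

Next we change the functional's name and return to the basis set of the geometry. Here the single points yield a barrier of 17.9 kcal/mol in electronic energy above the separated molecules at ωB97X-D/def2-SVP//B3LYP-D3(BJ)/def2-SVP in the gas phase, and in electronic energy in the gas phase, the change from B3LYP-D3(BJ)/def2-SVP to ωB97X-D/def2-SVP//B3LYP-D3(BJ)/def2-SVP raises the barrier, counted from the separated molecules, by 3.5 kcal/mol. Beside it stands a -39.8 kcal/mol reaction energy in electronic energy between the separate, relaxed molecules of the two sides at ωB97X-D/def2-SVP//B3LYP-D3(BJ)/def2-SVP in the gas phase.

One level is left on our list. It comes with a barrier of 19.0 kcal/mol in electronic energy above the separated molecules at ωB97X-D/6-311+G(d,p)//B3LYP-D3(BJ)/def2-SVP in the gas phase and a -34.4 kcal/mol reaction energy in electronic energy between the separate, relaxed molecules of the two sides at ωB97X-D/6-311+G(d,p)//B3LYP-D3(BJ)/def2-SVP in the gas phase. Against our starting level, in electronic energy in the gas phase, the change from B3LYP-D3(BJ)/def2-SVP to ωB97X-D/6-311+G(d,p)//B3LYP-D3(BJ)/def2-SVP raises the barrier, counted from the separated molecules, by 4.5 kcal/mol.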